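What bonds change in the step `C[S@:7](=[O:8])[CH2:1]/[CH:3]=[CH:2]/C1CC1>>C[S:7][O:8][C@@H:2](C1CC1)[CH:3]=[CH2:1]`, and how high is its barrier? In the reactant `C[S@:7](=[O:8])[CH2:1]/[CH:3]=[CH:2]/C1CC1`, the sulfur S7 carries a methyl group, the oxygen O8 and the methylene carbon C1. C1 is joined to C3, and C3 is joined by a double bond to C2. C3 bears one hydrogen; C2 bears one hydrogen and a cyclopropyl group. The double bond is drawn trans, with C1 and the cyclopropyl group on opposite sides of it. S7 is the one stereocentre marked in the reactant. The step drawn here, read from left to right, is a [2,3]-sigmatropic rearrangement of an allylic sulfoxide or selenoxide (the Mislow-Evans type).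

The reacting atoms are S7, O8, C2, C3 and C1. The oxygen O8, drawn with a double bond to S7, is the atom that attaches to the carbon chain, and it attaches at the cyclopropyl-bearing carbon: C2-O8 forms. At the other end of the three-carbon unit, C1-S7 breaks. Within that unit, C3-C1 rises to a double bond and C2-C3 drops to a single bond. S7-O8 drops to a single bond in the same step. At the saddle point the reacting atoms form a ring of five atoms. The methyl group on S7 and the cyclopropyl group on C2 have no bond on the list of changes.

The product `C[S:7][O:8][C@@H:2](C1CC1)[CH:3]=[CH2:1]` has a new carbon-oxygen bond and a terminal double bond. C2 now bears O8, the cyclopropyl group, one hydrogen and the vinyl group, and it is the stereocentre marked in the product. O8 links C2 to S7, which keeps its methyl group.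

Geometries from B3LYP-D3(BJ)/def2-SVP; on them electronic energies in the gas phase, barriers from the reactant at its lowest located minimum. The barrier of this step: 12.5 kcal/mol at B3LYP-D3(BJ)/def2-SVP; 26.0 kcal/mol at ωB97M-V/def2-TZVP; the move, +13.5 kcal/mol. Its class, 99 steps computed alike, has a median of +12.1 kcal/mol for that change, with eight of ten from +7.3 kcal/mol to +13.6 kcal/mol: this step lies inside that span. What to allow for on a next step of this class computed alike: 4.8 kcal/mol around the barrier at B3LYP-D3(BJ)/def2-SVP with the class's median added, as in eight of ten or more of these steps. For this step too the sum came within the allowance: 24.6 kcal/mol, 1.4 kcal/mol from its barrier at ωB97M-V/def2-TZVP; taken as it is, the barrier at B3LYP-D3(BJ)/def2-SVP misses that at ωB97M-V/def2-TZVP by 13.5 kcal/mol; this step is itself among the 99 steps counted.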